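`COC(=O)[C:5]1=[CH:1][C@H:7]2[C@@](C)([N+](=O)[O-])C[C@@H:4]1[O:8][C:3]2=O`

Two bonds have to break in this step, C7-C3 and C4-O8, and no pair of atoms that stand apart in the reactant becomes bonded. The reaction as drawn is `COC(=O)[C:5]1=[CH:1][C@H:7]2[C@@](C)([N+](=O)[O-])C[C@@H:4]1[O:8][C:3]2=O>>COC(=O)[C:5]1=[CH:4]C[C@](C)([N+](=O)[O-])[CH:7]=[CH:1]1.O=[C:3]=[O:8]`. As drawn, from left to right, this step is a retro-Diels-Alder loss of carbon dioxide from the bicyclic adduct of a 2-pyrone and an alkene.

Read the reactant atom by atom. A ring of six carbons runs through C5, C1, C7, the carbon that carries the methyl and nitro groups, a methylene carbon and C4. C5 carries the ester group and is double-bonded to C1. A bridge spans this ring from C7 to C4: C3, the carbonyl carbon, is bonded to C7, and O8 links C3 to C4. That bridge is what leaves. C3, O8 and the carbonyl oxygen come away as carbon dioxide, and the ring of six carbons remains in the other product.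

The drawn structures also say what the remaining bonds must do. C7-C1 rises to a double bond. C5-C4 rises to a double bond. C1-C5 drops to a single bond. O8-C3 rises to a double bond. The ring in the product holds two double bonds, with the ester group still on C5 and the methyl and nitro groups still on the carbon beside C7.

From here the path is followed from the reactant end. What follows is electronic energy at B3LYP-D3(BJ)/def2-SVP in the gas phase wherever nothing else is named, with each barrier counted from the minimum at the reactant end of the path. The bond orders are of Wiberg's kind, in the IAO basis. The atoms to look at are C7 with C3 and C4 with O8: 2% into the stretch of the path in which the bonds change, the electronic energy at B3LYP-D3(BJ)/def2-SVP in the gas phase stands at 7.5 kcal/mol above the minimum at the reactant end of the path; C7-C3 is 1.55 Å long (bond order 0.90), C4-O8 is 1.61 Å long (0.81).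

How high is the pass that the atoms must cross on the way to carbon dioxide? The calculation finds a barrier in electronic energy above the minimum at the reactant end of the path at B3LYP-D3(BJ)/def2-SVP in the gas phase that comes to 30.6 kcal/mol. Beside it stands a barrier in electronic energy above the minimum at the reactant end of the path at ωB97M-V/def2-TZVP//B3LYP-D3(BJ)/def2-SVP in the gas phase that comes to 37.4 kcal/mol.

Where on the path does the transition state lie? The transition state lies at 51% of the stretch of the path in which the bonds change. How much of the change in the two breaking bonds has happened by then? The two breaking bonds have made 55% of their change in bond order at the transition state, on average: by that measure (under 40% early, over 60% late) it is central; where it lies on the way, in per cent of the stretch, is another measure.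

Do C7-C3 and C4-O8 break together or one after the other? Along the path C4-O8 changes before C7-C3. In figures, C4-O8 is half changed at 39% of the stretch of the path in which the bonds change, and C7-C3 is half changed at 57% of that stretch. Along the path the bonds change in one stage.

Which of the two stands further along at the transition state? At the transition state, C4-O8 is further along than C7-C3.

Then C7-C3 and C4-O8 once more: 100% into the stretch of the path in which the bonds change, the electronic energy at B3LYP-D3(BJ)/def2-SVP in the gas phase stands at 10.1 kcal/mol above the minimum at the reactant end of the path; C7-C3 is 2.40 Å long (bond order 0.08), C4-O8 is 2.51 Å long (0.02). The point at 100% of that stretch is not the path's end: its energy stands 19.0 kcal/mol above the minimum at the product end of the path. The calculation gives a reaction energy in electronic energy between the minima at the two ends of the path at B3LYP-D3(BJ)/def2-SVP in the gas phase that comes to -8.9 kcal/mol.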